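For the step `CC(=O)[CH:8]=[N+:4]=[N-:6].CN(c1ccccc1)[C:7]#[N:2]>>CC(=O)[C@H:8]1[N:4]=[N:6][N:2]=[C:7]1N(C)c1ccccc1`, what barrier and what reaction energy does each level of theory give on one set of geometries?

C8-C7 and N6-N2 are the two bonds to be made, and the drawing shows no bond broken outright. In the drawing C8-N4 drops to a single bond, and C7-N2 is a triple bond in the reactant and a double bond in the product. C8 carries the acetyl group and one hydrogen, and C7 carries the nitrogen with its methyl and phenyl groups. C8, N4, N6, N2 and C7 make up the five-membered ring of the product.

As drawn, from left to right, this step is a 1,3-dipolar cycloaddition of a diazo compound to a cyano group.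

At the saddle point the reacting atoms form a ring of five atoms, and the carbonyl group on C8 is s-trans, its oxygen on the side of its bond to C8 away from the double bond C8-N4. The saddle point and the minima on both sides were optimised at B3LYP-D3(BJ)/def2-SVP, and every other level here is a single point on those geometries. How high is the barrier at the geometry's own level, what reaction energy goes with it, and what do the other levels give on the same structures?

The level is B3LYP-D3(BJ)/def2-SVP in the gas phase, the energies are given in electronic energy and a barrier is counted from the separated molecules, unless something else is named. Reaching the saddle point costs a 22.3 kcal/mol barrier in electronic energy above the separated molecules at B3LYP-D3(BJ)/def2-SVP in the gas phase. The whole step comes out with a -14.3 kcal/mol reaction energy in electronic energy between the separate, relaxed molecules of the two sides at B3LYP-D3(BJ)/def2-SVP in the gas phase.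

The first single point is B3LYP/6-31G(d). Here the saddle point demands a 29.9 kcal/mol barrier in electronic energy above the separated molecules at B3LYP/6-31G(d)//B3LYP-D3(BJ)/def2-SVP in the gas phase. For the whole step there is a -8.9 kcal/mol reaction energy in electronic energy between the separate, relaxed molecules of the two sides at B3LYP/6-31G(d)//B3LYP-D3(BJ)/def2-SVP in the gas phase. With B3LYP-D3(BJ)/def2-SVP as the reference, B3LYP/6-31G(d)//B3LYP-D3(BJ)/def2-SVP gives a barrier, counted from the separated molecules, that is 7.6 kcal/mol higher, in electronic energy in the gas phase.

The other two levels, M06-2X/6-311+G(d,p) and ωB97X-D/6-311+G(d,p), share one basis set, and they come one after the other. The climb to the saddle point now comes out as a 27.1 kcal/mol barrier in electronic energy above the separated molecules at M06-2X/6-311+G(d,p)//B3LYP-D3(BJ)/def2-SVP in the gas phase. The two sides of the step are linked by a -13.6 kcal/mol reaction energy in electronic energy between the separate, relaxed molecules of the two sides at M06-2X/6-311+G(d,p)//B3LYP-D3(BJ)/def2-SVP in the gas phase. With B3LYP-D3(BJ)/def2-SVP as the reference, M06-2X/6-311+G(d,p)//B3LYP-D3(BJ)/def2-SVP gives a barrier, counted from the separated molecules, that is 4.8 kcal/mol higher, in electronic energy in the gas phase.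

The last single point assigns the saddle point a 26.7 kcal/mol barrier in electronic energy above the separated molecules at ωB97X-D/6-311+G(d,p)//B3LYP-D3(BJ)/def2-SVP in the gas phase. The whole step then carries a -17.0 kcal/mol reaction energy in electronic energy between the separate, relaxed molecules of the two sides at ωB97X-D/6-311+G(d,p)//B3LYP-D3(BJ)/def2-SVP in the gas phase. With B3LYP-D3(BJ)/def2-SVP as the reference, ωB97X-D/6-311+G(d,p)//B3LYP-D3(BJ)/def2-SVP gives a barrier, counted from the separated molecules, that is 4.4 kcal/mol higher, in electronic energy in the gas phase.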